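`CC[C@@:3]1(c2ccc(C(C)=O)cc2)[CH2:2][C:6](=O)[O:8]1`

The groups around the reacting atoms can be read directly from the drawing. The reactant carries a four-membered lactone ring. C3 holds an ethyl group and a benzene ring with an acetyl group at its para position, and it is bonded to the ring oxygen O8 and the ring methylene C2. C2 joins C3 to the carbonyl carbon C6, and C6 closes the ring through O8 while holding the carbonyl oxygen outside the ring. The step as drawn is `CC[C@@:3]1(c2ccc(C(C)=O)cc2)[CH2:2][C:6](=O)[O:8]1>>CC[C:3](c1ccc(C(C)=O)cc1)=[CH2:2].O=[C:6]=[O:8]`.

As drawn, from left to right, this step is a loss of carbon dioxide from a beta-lactone ([2+2] cycloreversion to an alkene).

C2-C6 breaks and C3-O8 breaks, while C2-C3 rises to a double bond and O8-C6 rises to a double bond. On the right of the drawing stand an alkene, with the ethyl group and the benzene ring on C3 and a terminal methylene at C2, and carbon dioxide, which holds C6 and O8. Throughout, bond orders are Wiberg bond orders in the IAO basis.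

From these structures alone, a forecaster expected the ring to open through a single transition state with no intermediate, in one stage. The forecaster reasoned that the groups on C3 would decide the timing. It reasoned that positive charge would build on C3 as C3-O8 stretched, spread over the aryl ring and relieved by the ethyl group. O8 was expected to take negative charge that the adjacent carbonyl could delocalize. The forecaster judged that nothing comparable would help C2-C6, with a bare methylene at C2 and the carbonyl carbon at C6. The forecaster concluded that C3-O8 should stretch well ahead of C2-C6, on a path that would be concerted but markedly asynchronous. It expected the acetyl group to blunt the help from the aryl ring, and it expected the asynchrony to stay clearly present. The forecaster thought that the opening of the small ring and the stability of carbon dioxide would help the barrier, but that breaking two sigma bonds in a four-center fashion would be costly. It expected the aryl and alkyl groups on C3 to pull that cost down. The forecaster expected a central transition state, because the carbon-oxygen bond should be largely gone while the carbon-carbon bond would be only partly broken and the alkene only partly formed.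

The path can now be followed from the reactant end toward the product end, through its energy and the two ring bonds that break. Unless something else is named, an energy here is an electronic energy at B3LYP-D3(BJ)/def2-SVP in the gas phase, and a barrier is counted from the minimum at the reactant end of the path. The two bonds to watch are C3-O8 and C2-C6. 4% into the stretch of the path in which the bonds change, the electronic energy at B3LYP-D3(BJ)/def2-SVP in the gas phase stands at 7.7 kcal/mol above the minimum at the reactant end of the path; C2-C6 is 1.52 Å long (bond order 0.94), C3-O8 is 1.70 Å long (0.75).

Where does the transition state lie? The transition state lies at 55% of the stretch of the path in which the bonds change. At that saddle point the same two ring bonds can be read again. 55% into the stretch of the path in which the bonds change, the electronic energy at B3LYP-D3(BJ)/def2-SVP in the gas phase stands at 28.7 kcal/mol above the minimum at the reactant end of the path; C2-C6 is 1.70 Å long (bond order 0.66), C3-O8 is 2.28 Å long (0.14). The blind forecast that the transition state would be central holds: judged by how far the bond changes have come, the transition state is central.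

How high is that saddle point above the lactone? The climb comes out as a 28.7 kcal/mol barrier in electronic energy above the minimum at the reactant end of the path at B3LYP-D3(BJ)/def2-SVP in the gas phase. Beside it stands a 36.0 kcal/mol barrier in electronic energy above the minimum at the reactant end of the path at ωB97M-V/def2-TZVP//B3LYP-D3(BJ)/def2-SVP in the gas phase. Concerning the height, the blind forecast of 34.0 kcal/mol for the barrier in electronic energy above the minimum at the reactant end of the path at B3LYP-D3(BJ)/def2-SVP in the gas phase lies 5.3 kcal/mol over the calculated value.

Do the two ring bonds break together or one after the other? The answer lies in the place on the path where each bond has covered its midpoint. C3-O8 is half changed at 36% of the stretch of the path in which the bonds change. C2-C6 is half changed at 65% of that stretch. At the transition state, C3-O8 is further along than C2-C6. As for the sequence, the blind forecast that C3-O8 would change before C2-C6 along the path holds: along the path C3-O8 changes before C2-C6. The forecast that the path would run in one stage holds: along the path the bonds change in one stage.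

Further on, the same two ring bonds are the ones to read. 95% into the stretch of the path in which the bonds change, the electronic energy at B3LYP-D3(BJ)/def2-SVP in the gas phase stands at 5.5 kcal/mol above the minimum at the reactant end of the path; C2-C6 is 2.21 Å long (bond order 0.11), C3-O8 is 2.49 Å long (0.01). At 95% of that stretch the path is not yet at its end: the energy there lies 22.6 kcal/mol above the minimum at the product end of the path. The calculation arrives at a reaction energy in electronic energy between the minima at the two ends of the path at B3LYP-D3(BJ)/def2-SVP in the gas phase that comes to -17.1 kcal/mol.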